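At the reactant end of the path no bond has started to change, and what lies there is one molecule, `CC(=O)OCc1ccc(-c2nsc(=O)o2)s1`. The whole step, with the reacting atoms labelled, is `CC(=O)OCc1ccc(-[c:5]2[n:7][s:2][c:9](=O)[o:1]2)s1>>CC(=O)OCc1ccc([C:5]#[N+:7][S-:2])s1.O=[C:9]=[O:1]`. The step drawn here, read from left to right, is a loss of carbon dioxide from a 1,3,4-oxathiazol-2-one to a nitrile sulfide.

Take the starting material part by part. The reacting part is the five-membered ring, whose atoms run C5, N7, S2, C9, O1 and back to C5. C5 is the ring carbon that carries the thiophene, and inside the ring it is bonded to N7 and O1. N7 carries no group of its own and links C5 to S2. S2 likewise has no substituent and links N7 to C9. C9 is the carbonyl carbon of the ring: it holds an exocyclic oxygen by a double bond and is joined to S2 on one side and O1 on the other. O1 is the ring oxygen, bridging C9 and C5.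

Outside the ring, the thiophene is attached to C5 through one of the two carbons next to its sulfur. The other carbon next to that sulfur carries a methylene group, and the methylene carries an acetate through its oxygen. Nothing in that ester changes in this step. The thiophene sulfur is a different atom from S2 and has no bond on the list of changes.

Now the bookkeeping. Two bonds break, C5-O1 and S2-C9. Both are ring bonds, so the ring opens and falls into two fragments. No new bond forms between atoms that were apart. Two other ring bonds stay and change order. C9-O1 rises to a double bond, and with the exocyclic oxygen still on C9, that carbon leaves as carbon dioxide, `O=C=O`. C5-N7 is drawn as a triple bond in the other product, `CC(=O)OCc1ccc([C:5]#[N+:7][S-:2])s1`. In that product C5 keeps the thiophene, and the chain runs on from C5 through N7 to S2, with a formal plus charge on N7 and a formal minus charge on S2. The thiophene, the methylene and the acetate come through as drawn. What remains to ask is where on the path between these two ends the saddle point lies, and where this step stands among its own class.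

A bond's progress is the share made of its change in Wiberg bond order from end to end of the path; the energies, electronic, in the gas phase, at B3LYP-D3(BJ)/def2-SVP, count from the minimum at the reactant end of the path. This step's barrier is 34.0 kcal/mol and its reaction energy +7.8 kcal/mol. The saddle point has C5-O1 at 2.04 Å (bond order 0.27) and S2-C9 at 2.20 Å (bond order 0.52). The 201 steps of its class, computed alike, have a median of 62% for how far the two breaking bonds have come at the saddle point, and eight of ten lie between 61% and 63%; here it is 62% on the mean: this step lies at that median. Halved at the median of their reaction energies, +8.4 kcal/mol, these steps show a median of 62% at the saddle points of the less uphill half and of 62% in the other half: within a point of each other: in this class the two halves do not part; this step is of the less uphill half. Beside two other classes computed alike, from the most downhill on, each with its median reaction energy and the median of how far the bonds have come at its saddle points: a 1,3-dipolar cycloaddition of a nitrile imine to an imine, 39 steps: -52.4 kcal/mol, 21%; a hetero-Diels-Alder reaction of a heterodiene with an alkene, 153 steps: -28.7 kcal/mol, 36%; this step's class, 201 steps: +8.4 kcal/mol, 62%. In 100 of every 100 steps of this step's class the bond that stands in C5-O1's place is further along at the saddle point than the one in S2-C9's, in 0 the other way round; in 0 the two are level or no call can be made; in this step C5-O1 is the further along. In this step's class the bonds have come within one point of the class's median in eight of ten or more of the steps: so much to allow for on a next step of the class. On the same geometries the more reliable ωB97M-V/def2-TZVP gives this step a barrier of 42.3 kcal/mol and a reaction energy of +17.9 kcal/mol. At ωB97M-V/def2-TZVP the median reaction energy for this step's class would be about +17 kcal/mol in place of +8.4 kcal/mol.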